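What could the forecaster see, and what not? It saw the two reactants, `[CH-:1]=[NH2+:7]` and `COC(C)[CH2:5]C`, and the product `COC(C)[CH:5](C)[CH2:1][NH2:7]`. It was told which bonds change. It saw no length, no bond order and no energy.

The drawn structures say this much. In the reactants C1 carries a formal negative charge and is drawn with a double bond to N7, which carries the formal positive charge. C5 carries H5, a methyl group and the carbon that bears the methoxy group. In the product the former H5 sits on C1, and C1 is bonded to C5. So C1-H5 forms, C5-C1 forms and C5-H5 breaks. The reacting atoms C1, C5 and H5 make a ring of three atoms at the transition state.

What has to be known to guess a barrier from that? The forecaster reasoned that C1 would behave like a carbene carbon with an empty orbital. It reasoned that the nitrogen next to C1 should donate into that orbital and should stabilise the reactant. The forecaster judged that the hydrogen on C5 would be a fair but not an activated donor. The forecaster concluded that the barrier should stand clearly over that of an unstabilised carbene.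

And the look of the transition state? The forecaster argued that the donation from nitrogen should push the saddle point away from the reactant side. It expected the hydrogen to be shared about equally between the two carbons. C1-H5 was expected to be somewhat shortened toward its final length, and C5-H5 was expected to be stretched but not broken. The forecaster concluded that the transition state would be central.

The RGD1 data set reports no path followed from this saddle point at a DFT level; it assigned the saddle point to this reaction with a trained classifier. The saddle point and the energies are the set's: electronic energies at B3LYP-D3/TZVP in the gas phase, each side as the set optimised it, each molecule on its own. Ours, at B3LYP-D3(BJ)/def2-SVP on the set's geometries, are the bond orders (Wiberg, IAO basis) and the IAO charges.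

Where does the hydrogen sit at the saddle point? The optimised structure has a C1-H5 distance of 1.18 Å at the transition state. On this length, the forecast of 1.30 Å for C1-H5 is 0.12 Å longer than the calculated value and counts as a hit. How long is the bond that the hydrogen leaves? The same structure shows a C5-H5 distance of 1.53 Å. The forecast of 1.38 Å for C5-H5 is 0.15 Å shorter than the calculated value and counts as a hit. The third side of the ring is the carbon-carbon contact, with a C5-C1 distance of 2.43 Å.

Lengths alone do not say how much bonding there is, so what do the bond orders give? For the two bonds to hydrogen the analysis finds a C1-H5 bond order of 0.69 and a C5-H5 bond order of 0.25. By both length and bond order, the hydrogen sits further toward C1 than the forecast of about equal sharing had it. For the two bonds that form, the bond order of C1-H5 at the transition state, 0.69, is larger than that of C5-C1, 0.49. The bond to nitrogen comes with a C1-N7 bond order of 1.37 at the transition state.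

How far has each bond come, counted as a share of its own change? For the hydrogen, C1-H5 has made 73% of its change in bond order, and C5-H5 has made 74% of its change in bond order. For the two carbons, C5-C1 has made 50% of its change in bond order. At the transition state, C1-H5 is further along than C5-C1, and C5-H5 is further along than C5-C1 at the transition state. Over the whole ring, on average the three forming and breaking bonds stand at 66% of their change in bond order at the transition state. The spread among the three is expressed by a synchronicity of 0.88 at the transition state. That brings up the position of the saddle point: the blind forecast that the transition state would be central does not hold: the saddle point is late.

What remains is the energy. How do the two sides compare? The data set has a reaction energy of -53.7 kcal/mol. For the way back it has a reverse barrier of 76.8 kcal/mol above the product. And how high is the forward climb? The calculation gives a barrier of 23.1 kcal/mol above the separate reactants. Against it, the blind forecast of 28.0 kcal/mol for the barrier lies 4.9 kcal/mol over the calculated value.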